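The question is what changes in `[Cl:5][C:3][Cl:2].CC(C)(c1cccc(C#N)c1)[C:7]#[CH:8]>>CC(C)(c1cccc(C#N)c1)[C:7]1=[CH:8][C@@:3]1([Cl:5])[Cl:2]`, bond by bond, and how the barrier of this step depends on the kind of calculation.

On the left-hand side, C3 carries Cl2 and Cl5 and no other atom, C8 carries one hydrogen, and C7 carries a carbon that bears two methyl groups and a phenyl ring. As drawn, from left to right, this step is an addition of a singlet carbene to an alkyne (a cyclopropene forms).

The carbene is dichlorocarbene: C3 is drawn with two bonds, both to chlorine, and with no hydrogen. The alkyne is a terminal one, with C8 as its end and C7 as its inner carbon. The carbon attached to C7 has no hydrogen and lies outside the bonds that change. The phenyl ring on that carbon holds a cyano group meta to the point of attachment, and this group is drawn the same on both sides of the arrow.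

Two bonds form, C3-C8 and C3-C7, and both start from the carbene carbon. C3 therefore ends up bound to each of the two alkyne carbons. The bond C8-C7 is drawn triple on the left and double on the right. Cl5-C3 and C3-Cl2 are drawn single on both sides.

The product holds a new three-membered ring. Its members are C3, C7 and C8, and its double bond is C8-C7. C3 now bears two chlorines and two ring bonds, C8 keeps its hydrogen, and C7 keeps the carbon with the methyl groups and the phenyl ring.

Gas phase, electronic energies, barriers from the complex of the two partners; the geometries come from B3LYP-D3(BJ)/def2-SVP. Counted from the separated molecules this step's barrier at B3LYP-D3(BJ)/def2-SVP is negative, -3.5 kcal/mol: the two first bind to a complex 6.6 kcal/mol below them, and the saddle point still lies below where they started; so the barriers here count from that complex. Keep basis-set superposition in mind: with a double-zeta basis, partners that sit close use each other's basis functions, so the complex and the saddle point both come out a few kcal/mol too low relative to the separated molecules. This step's barrier reads 3.1 kcal/mol at B3LYP-D3(BJ)/def2-SVP and 4.2 kcal/mol at B3LYP-D3(BJ)/def2-TZVP, a move by +1.1 kcal/mol. For that change the class's median is +0.6 kcal/mol over 111 steps computed alike; eight of ten lie between 0.0 kcal/mol and +1.1 kcal/mol; this step lies at the upper edge of that span. Add the class's median to a barrier at B3LYP-D3(BJ)/def2-SVP: in eight of ten or more of these steps the sum lay within 0.6 kcal/mol of the barrier at B3LYP-D3(BJ)/def2-TZVP; on a next step of the class allow for as much. On this step itself 3.1 kcal/mol with the median added gives 3.7 kcal/mol, 0.5 kcal/mol from the 4.2 kcal/mol at B3LYP-D3(BJ)/def2-TZVP: within that allowance; with nothing added the two barriers lie 1.1 kcal/mol apart; this step is one of the 111 steps counted.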